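`COc1ccc([C@H:8]2[CH2:4][CH:1]=[N:2]2)cc1`

In the reactant, a phenyl ring with a methoxy group in the para position stands on C8, a ring carbon that also carries one hydrogen and is drawn as a stereocentre. C8 has two ring neighbours: the methylene carbon C4 and the nitrogen N2. N2 is joined by a double bond to C1, which carries one hydrogen and closes the ring through its bond to C4. The ring of the reactant is four-membered.

The reaction as drawn is `COc1ccc([C@H:8]2[CH2:4][CH:1]=[N:2]2)cc1>>COc1ccc(/[CH:8]=[N:2]\[CH:1]=[CH2:4])cc1`. As drawn, from left to right, this step is a four-electron ring opening of a 1-azetine.

C4-C8 breaks. C4-C1 rises to a double bond, and N2-C8 rises to a double bond. C1-N2 drops to a single bond. Every bond of the ring changes, whereas the phenyl ring and the methoxy group remain as drawn, and no hydrogen moves. C4 ends as the terminal carbon of a vinyl group on nitrogen, and C8, which holds the phenyl ring, is no stereocentre in the open-chain product.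

How high is the saddle point between these two structures? From where is that height counted, and how far does the number move with the level of theory? Where does the product lie relative to the reactant?

The level is ωB97M-V/def2-TZVP//B3LYP-D3(BJ)/def2-SVP in the gas phase and the energies are given in electronic energy, unless something else is named; a barrier is counted from the reactant at its lowest located minimum. On this count, the step has a barrier of 39.2 kcal/mol in electronic energy above the reactant at its lowest located minimum at ωB97M-V/def2-TZVP//B3LYP-D3(BJ)/def2-SVP in the gas phase.

Another starting point is the minimum reached by following the path from the saddle point toward the reactant side. The step then has a barrier of 39.2 kcal/mol in electronic energy above the minimum at the reactant end of the path at ωB97M-V/def2-TZVP//B3LYP-D3(BJ)/def2-SVP in the gas phase.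

The level of theory comes next, with the structures left as they were optimised. On the geometries optimised at B3LYP-D3(BJ)/def2-SVP, the saddle point's and those of the minima on both sides, the barrier in electronic energy above the reactant at its lowest located minimum in the gas phase comes to 34.4 kcal/mol at B3LYP-D3(BJ)/def2-SVP, 34.8 kcal/mol at B3LYP-D3(BJ)/6-31G(d), 36.9 kcal/mol at PBE0-D3(BJ)/def2-TZVP, 40.1 kcal/mol at ωB97X-D/6-311+G(d,p) and 39.2 kcal/mol at ωB97M-V/def2-TZVP.

Each of these values can be set beside the value from the level of the geometries. In electronic energy in the gas phase, the change from B3LYP-D3(BJ)/def2-SVP to B3LYP-D3(BJ)/6-31G(d)//B3LYP-D3(BJ)/def2-SVP moves the barrier, counted from the reactant at its lowest located minimum, by 0.4 kcal/mol, which counts as about the same. Likewise, in electronic energy in the gas phase, the change from B3LYP-D3(BJ)/def2-SVP to PBE0-D3(BJ)/def2-TZVP//B3LYP-D3(BJ)/def2-SVP raises the barrier, counted from the reactant at its lowest located minimum, by 2.5 kcal/mol. Finally, in electronic energy in the gas phase, the change from B3LYP-D3(BJ)/def2-SVP to ωB97X-D/6-311+G(d,p)//B3LYP-D3(BJ)/def2-SVP raises the barrier, counted from the reactant at its lowest located minimum, by 5.7 kcal/mol.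

The path ends at the open-chain product. The step has a reaction energy in electronic energy between the minima at the two ends of the path at ωB97M-V/def2-TZVP//B3LYP-D3(BJ)/def2-SVP in the gas phase that comes to -4.3 kcal/mol. It also has a reaction energy in electronic energy between the minima at the two ends of the path at B3LYP-D3(BJ)/def2-SVP in the gas phase that comes to -10.3 kcal/mol.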